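The drawn reaction: `COC(OC)[S@@:2](=O)[O:5][C:1](C)(C)[C:7]#[CH:9]>>COC(OC)[S:2](=O)([CH:9]=[C:7]=[C:1](C)C)=[O:5]`. In the reactant, S2 carries three things: the dimethoxymethyl group, a doubly bonded oxygen, and O5. O5 links S2 to C1, a carbon with two methyl groups on it. C1 is joined to C7 of the alkyne, and the end carbon of that alkyne, C9, carries a hydrogen. Comparing the two sides, C9-S2 forms and C1-O5 breaks. C7-C1 rises to a double bond, and O5-S2 rises to a double bond. C9-C7, a triple bond on the left, is drawn double on the right. S2, O5, C1, C7 and C9 are the reacting atoms, and at the transition state they form a ring of five atoms.

As drawn, from left to right, this step is a [2,3] rearrangement of a propargyl sulfinate to an allenyl sulfone.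

Note to self: one saddle point, several correct numbers. How high is the saddle point of this step? What happens to that number as the kind of energy changes? From which minimum does the count start?

Energies are given in electronic energy at ωB97M-V/def2-TZVP//B3LYP-D3(BJ)/def2-SVP in the gas phase and a barrier is counted from the reactant at its lowest located minimum, unless something else is named. The calculation gives the step a 30.7 kcal/mol barrier at ωB97M-V/def2-TZVP//B3LYP-D3(BJ)/def2-SVP in the gas phase, in electronic energy, above the reactant at its lowest located minimum.

Now the kinds of energy, one rung at a time, starting from that bare electronic value. One rung on, the computed step has a 29.4 kcal/mol barrier at ωB97M-V/def2-TZVP//B3LYP-D3(BJ)/def2-SVP in the gas phase, in electronic energy with zero-point energy, above the reactant at its lowest located minimum. Then comes a 29.3 kcal/mol barrier at ωB97M-V/def2-TZVP//B3LYP-D3(BJ)/def2-SVP in the gas phase, in enthalpy, above the reactant at its lowest located minimum.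

The free energy of activation is the free-energy difference between the transition state and the reactant, the quantity that enters a rate constant through its exponential.

For this step that kind of energy gives a 29.9 kcal/mol barrier at ωB97M-V/def2-TZVP//B3LYP-D3(BJ)/def2-SVP in the gas phase, in free energy (harmonic, 1 atm), above the reactant at its lowest located minimum. The low modes get their own treatment in a 29.6 kcal/mol barrier at ωB97M-V/def2-TZVP//B3LYP-D3(BJ)/def2-SVP in the gas phase, in free energy (low modes after Grimme, 1 atm), above the reactant at its lowest located minimum. Changing the standard state gives a 29.9 kcal/mol barrier at ωB97M-V/def2-TZVP//B3LYP-D3(BJ)/def2-SVP in the gas phase, in free energy (harmonic, 1 M), above the reactant at its lowest located minimum. With both changes in place, the step has a 29.6 kcal/mol barrier at ωB97M-V/def2-TZVP//B3LYP-D3(BJ)/def2-SVP in the gas phase, in free energy (low modes after Grimme, 1 M), above the reactant at its lowest located minimum.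

That leaves the zero. The drawn reactant is one molecule, so the count starts from a minimum of that molecule. Up to here, every barrier counts from the zero named above. The path also has a minimum at its own end, and from there the calculation has a 30.7 kcal/mol barrier at ωB97M-V/def2-TZVP//B3LYP-D3(BJ)/def2-SVP in the gas phase, in electronic energy, above the minimum at the reactant end of the path.

Last, where the step leads.

The step has a -13.5 kcal/mol reaction energy at ωB97M-V/def2-TZVP//B3LYP-D3(BJ)/def2-SVP in the gas phase, in electronic energy, between the minima at the two ends of the path.

It also has a -2.5 kcal/mol reaction energy at B3LYP-D3(BJ)/def2-SVP in the gas phase, in electronic energy, between the minima at the two ends of the path.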